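`CC(=O)OC[C@H]1[C@H](C)[C@H:3]2[C:2](=O)[O:6][C@@H:1]1[CH:9]=[CH:4]2>>O=[C:2]=[O:6].CC(=O)OC[C@H]1[C@H](C)[CH:3]=[CH:4][CH:9]=[CH:1]1`

`CCOC(=O)[C@@H]1[C@@H](C)[C@@H:3]2[C:2](=O)[O:6][C@H:1]1[CH:9]=[CH:4]2>>O=[C:2]=[O:6].CCOC(=O)[C@@H]1[C@@H](C)[CH:3]=[CH:4][CH:9]=[CH:1]1`

The pair shown is made of two reactions of a single class: each time, from left to right as drawn, a retro-Diels-Alder loss of carbon dioxide from the bicyclic adduct of a 2-pyrone and an alkene.

One group changes between the two structures: the acetoxymethyl member carries an acetoxymethyl group at the ring position where the ethoxycarbonyl member carries an ethoxycarbonyl group. On the left-hand side of each reaction stands a single bridged bicycle. Its bridgehead carbons C1 and C3 are linked by three bridges: C9 and C4, joined by a double bond; O6 and the carbonyl carbon C2; and two saturated ring carbons, one bearing the changed group and one bearing a methyl group. On the right-hand side stand two molecules, carbon dioxide and a six-membered carbocycle with two double bonds. The bond changes are the same for both members. C3-C2 and C1-O6 break, and C2 and O6 stand in carbon dioxide on the right-hand side. O6-C2 rises to a double bond, beside the carbonyl double bond that C2 already holds. C3-C4 and C9-C1 each rise to a double bond, and C4-C9 drops to a single bond. On the left-hand side the changed group stands on the saturated ring carbon bonded to C1, next to an atom whose bonds change; the methyl-bearing carbon lies between that ring carbon and C3. On the right-hand side the group stands on that same ring carbon, now bonded to C1 as one end of the C9-C1 double bond.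

Only the medium changes; the reaction energies stay electronic and at B3LYP-D3(BJ)/def2-SVP; lower means further towards the negative; at 1.0 kcal/mol or less apart, two reaction energies are too close to call; in the solvent model no structure is relaxed again: reactants and products stand as optimised in the gas phase; a reaction energy is, for both members, the difference between the separate, relaxed molecules of the two sides, left-hand side subtracted from right-hand side.

The reaction energies in the gas phase are -0.3 kcal/mol (the acetoxymethyl member) and -2.3 kcal/mol (the ethoxycarbonyl member); the difference comes to 2.0 kcal/mol, and the lower value belongs to the ethoxycarbonyl member.

For the reaction energy in a conductor-like polarizable continuum model of acetonitrile the calculation returns 2.3 kcal/mol for the acetoxymethyl member and 1.1 kcal/mol for the ethoxycarbonyl member; the difference comes to 1.2 kcal/mol, and the lower value belongs to the ethoxycarbonyl member.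

Run the ethoxycarbonyl member's reaction forwards and the acetoxymethyl member's backwards, on paper: the energy of that exchange is the ethoxycarbonyl member's reaction energy less the acetoxymethyl member's.

On going from the gas phase to the conductor-like model of acetonitrile the reaction energy of the acetoxymethyl member shifts by +2.6 kcal/mol, the one of the ethoxycarbonyl member by +3.4 kcal/mol; the difference between the two changes by 0.8 kcal/mol, from -2.0 kcal/mol to -1.2 kcal/mol.

From 109 reactions of this class 107 pairs were formed and counted: by size, reaction energies shift by 3.6 kcal/mol in the median and differences change by 0.5 kcal/mol; eight in ten differences change by no more than 0.9 kcal/mol; a lower member can be named in the gas phase in 50 pairs: in the conductor-like model of acetonitrile the same member is lower in 41, the other in none, and the call is too close in 9; the pairs counted for the class include this pair.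

On a further pair from this class, estimate the difference in the conductor-like model of acetonitrile by the one in the gas phase; eight times out of ten the two lie within 0.9 kcal/mol; of the 50 ranked pairs the ranking survives in 41; single reaction energies are shifted at least twice as much, 3.6 kcal/mol against 0.5 kcal/mol in the median; what is measured is the change of medium, not the error of the continuum model.

Held against that rule, this pair's difference changes by 0.8 kcal/mol, within the rule's 0.9 kcal/mol; the ethoxycarbonyl member stays the lower member, in the gas phase and in the conductor-like model of acetonitrile.

How often such an estimate holds was counted on some computed cases of the class; for further cases it may hold less often.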